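`[Pd:3]([CH2:4][CH2:5]c1c(cccc1)/C=N/c1c(=O)n(-c2ccccc2)n(C)c1C)(<-[P:2](C1CCCCC1)(C1CCCCC1)c1ccccc1-c1c(OC)cccc1OC)[Cl:6]`

A: Pd3 keeps P2 and Cl6 on both sides of the step, and the aryl ring on C5 carries its imine arm through unchanged. That arm ends in a pyrazolone ring, with a phenyl on one ring nitrogen, a methyl on the other, and a methyl on the ring carbon next door.

B: Here is the step. `[Pd:3]([CH2:4][CH2:5]c1c(cccc1)/C=N/c1c(=O)n(-c2ccccc2)n(C)c1C)(<-[P:2](C1CCCCC1)(C1CCCCC1)c1ccccc1-c1c(OC)cccc1OC)[Cl:6]>>[PdH:3]<-1([Cl:6])(<-[P:2](C2CCCCC2)(c2c(-c3c(cccc3OC)OC)cccc2)C2CCCCC2)<-[CH:5](=[CH2:4]1)c1ccccc1/C=N/c1c(n(n(-c2ccccc2)c1=O)C)C` The step is the loss of a beta hydrogen from a palladium alkyl to the metal.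

A: What sits on the metal at the start?

B: At the start Pd3 bears a dimethoxybiphenylyl dicyclohexylphosphine and chloride. At the start H5 and C5 are held by Pd3 in an agostic contact, which the drawing leaves out.

A: And what happens to the bonds?

B: As drawn, Pd3-H5 forms, and C5-H5 breaks; C5 joins Pd3 as part of the bound alkene. At the start C4 stands across Pd3 from P2, at the end the former H5 from Cl6; rearranged forms were not computed.

A: Who supplied the numbers?

B: OrbMol v2 (a neural network potential) provided structures and energies. A blind forecast came first.

B: The forecaster saw the structures, the kind of step and a remark on the starting form, and no number. It reasoned that the agostic contact had already stretched C5-H5 and brought H5 toward Pd3, leaving only a short slide of H5 onto the metal, with C5 rotating into side-on contact, and it looked for a small barrier. The aryl group on C5 seemed to help twice, through a weak benzylic bond and through a developing alkene conjugated with the ring, which pointed to an early to mid-way saddle point. The biaryl phosphine, it judged, crowded the metal without blocking the cyclic arrangement of the moving atoms, and the imine arm was too remote to do more than withdraw electrons mildly. In the end form it liked hydride lying across from chloride, the weak donor facing the strong one, while the alkene across from the phosphine would be held somewhat less firmly. A strong metal-hydrogen bond and the alkene's hold on the metal were taken to nearly offset the lost bonds, leaving the step slightly uphill. At the saddle point it pictured the new bond to H5 as almost formed and C5-H5 as well stretched.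

A: What did the calculation find?

B: OrbMol v2 aims to copy ωB97M-V/def2-TZVPD, and a small network trained at this level on similar steps corrected the electronic energies. The energies come first, then the distances. The measure is gas-phase electronic energy, from the starting minimum. This step has a barrier that comes to 1.5 kcal/mol. One starting conformer underlies the barrier. For the barrier the guess stood at 5.0 kcal/mol, 3.5 kcal/mol too high. Counted from the start, the final form is 3.6 kcal/mol lower. The guess for end minus start, 2.0 kcal/mol, turned out 5.6 kcal/mol too high.

A: And the moving hydrogen?

B: C5-H5 is 1.24 Å before the step and 1.61 Å at the saddle. On C5-H5 at the saddle point the forecaster named 1.50 Å, which is 0.11 Å too short. At the transition state Pd3-H5 is 1.54 Å, after the step 1.51 Å. For Pd3-H5 at the saddle point the forecast was 1.60 Å, 0.06 Å too long.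

A: What do the atoms around it do?

B: Pd3-C5 goes from 2.27 Å before the step to 2.24 Å at the saddle point. Pd3-C4 is 2.02 Å before the step, 2.14 Å in the transition structure and 2.35 Å after the step. C4-C5 is 1.47 Å before the step, 1.40 Å at the saddle point and 1.36 Å after the step. Pd3-P2 passes from 2.40 Å through 2.34 Å at the transition state to 2.28 Å. Pd3-Cl6 moves from 2.35 Å before the step to 2.40 Å at the saddle and to 2.44 Å after the step.

A: How far can these energies be trusted?

B: One barrier of the step, forward or back, is near the error of the method. Electronic energies include no zero-point energy, and a hydrogen moves in this step.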